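`C[C:7](C)=[S+:8][O-:6].CCC[C:4]#[C:1]C`

Two methyl groups sit on C7 of the sulfine, and S8 next to it carries the positive formal charge and O6 the negative one; on the alkyne, C1 bears a methyl group and C4 a propyl chain, as drawn in `C[C:7](C)=[S+:8][O-:6].CCC[C:4]#[C:1]C>>CCC[C:4]1=[C:1](C)[C:7](C)(C)[S:8][O:6]1`. C7-C1 and O6-C4 are the two new bonds, so a five-membered ring closes through C7, S8, O6, C4 and C1. In that ring C7-S8 drops to a single bond, and the triple bond C1-C4 becomes a double bond. The step drawn here, read from left to right, is a 1,3-dipolar cycloaddition of a sulfine (a thiocarbonyl oxide) to an alkyne.

From these structures alone, the forecaster reasoned that the cost of the barrier would lie in lost pi bonding and in distorting both partners. It expected the methyl groups on C7 and C1 to resist the close approach. The forecaster judged the alkyne unpolarized and expected little charge assistance for the new bonds. It also expected the rigid linear alkyne to bend unwillingly. The forecaster thought that the poor stabilization of the sulfine would offset this only modestly. On the product side, the forecaster reasoned that new single bonds and the loss of charge separation would make the step clearly downhill. It expected the weak sulfur-oxygen single bond and the ring to make the release smaller than for all-carbon or nitrogen-containing rings.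

What follows is electronic energy at ωB97M-V/def2-TZVP on geometries from B3LYP-D3(BJ)/def2-SVP in the gas phase wherever nothing else is named, with each barrier counted from the complex of the two partners. For the climb to the saddle point, the calculation yields a barrier of 30.5 kcal/mol in electronic energy above the complex of the two partners at ωB97M-V/def2-TZVP//B3LYP-D3(BJ)/def2-SVP in the gas phase. The blind forecast of 27.0 kcal/mol for the barrier in electronic energy above the complex of the two partners at ωB97M-V/def2-TZVP//B3LYP-D3(BJ)/def2-SVP in the gas phase came out 3.5 kcal/mol too low.

The zero-point correction comes next, and it leads to a barrier of 31.0 kcal/mol in electronic energy with zero-point energy above the complex of the two partners at ωB97M-V/def2-TZVP//B3LYP-D3(BJ)/def2-SVP in the gas phase. Thermal terms then give a barrier of 29.6 kcal/mol in enthalpy above the complex of the two partners at ωB97M-V/def2-TZVP//B3LYP-D3(BJ)/def2-SVP in the gas phase. Free energy is the next kind, with a barrier of 35.3 kcal/mol in free energy (harmonic, 1 atm) above the complex of the two partners at ωB97M-V/def2-TZVP//B3LYP-D3(BJ)/def2-SVP in the gas phase. On the geometry's own level, going from electronic energy to free energy (harmonic, 1 atm) at B3LYP-D3(BJ)/def2-SVP in the gas phase raises the barrier, counted from the complex of the two partners, by 4.8 kcal/mol.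

The treatment of low modes after Grimme places the entropy of each vibration between that of a harmonic oscillator and that of a free rotor, the closer to the rotor the softer the vibration, while zero-point energy and enthalpy stay harmonic. This treatment leads to a barrier of 33.3 kcal/mol in free energy (low modes after Grimme, 1 atm) above the complex of the two partners at ωB97M-V/def2-TZVP//B3LYP-D3(BJ)/def2-SVP in the gas phase. The standard state is the remaining choice, and it brings a barrier of 35.3 kcal/mol in free energy (harmonic, 1 M) above the complex of the two partners at ωB97M-V/def2-TZVP//B3LYP-D3(BJ)/def2-SVP in the gas phase and a barrier of 33.3 kcal/mol in free energy (low modes after Grimme, 1 M) above the complex of the two partners at ωB97M-V/def2-TZVP//B3LYP-D3(BJ)/def2-SVP in the gas phase.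

The same structures can also be passed to other methods: the barrier in electronic energy above the complex of the two partners in the gas phase, always with the saddle point and the minima on both sides as optimised at B3LYP-D3(BJ)/def2-SVP, comes to 23.6 kcal/mol at B3LYP-D3(BJ)/def2-SVP, 22.6 kcal/mol at B3LYP-D3(BJ)/6-31G(d), 26.4 kcal/mol at M06-2X/6-311+G(d,p), 22.8 kcal/mol at PBE0-D3(BJ)/def2-SVP and 30.5 kcal/mol at ωB97M-V/def2-TZVP. Set against the geometry's own level, in electronic energy in the gas phase, the change from B3LYP-D3(BJ)/def2-SVP to B3LYP-D3(BJ)/6-31G(d)//B3LYP-D3(BJ)/def2-SVP moves the barrier, counted from the complex of the two partners, by 1.0 kcal/mol, which counts as about the same. A second comparison concerns the hybrid functional of the same basis set: in electronic energy in the gas phase, the change from B3LYP-D3(BJ)/def2-SVP to PBE0-D3(BJ)/def2-SVP//B3LYP-D3(BJ)/def2-SVP moves the barrier, counted from the complex of the two partners, by 0.8 kcal/mol, which counts as about the same. The third comparison is this one: in electronic energy in the gas phase, the change from B3LYP-D3(BJ)/def2-SVP to M06-2X/6-311+G(d,p)//B3LYP-D3(BJ)/def2-SVP raises the barrier, counted from the complex of the two partners, by 2.8 kcal/mol.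

The path ends at the ring `CCCC1=C(C)C(C)(C)SO1`. The geometry's method gives a -48.9 kcal/mol reaction energy in electronic energy between the minima at the two ends of the path at B3LYP-D3(BJ)/def2-SVP in the gas phase. The home method gives a -41.3 kcal/mol reaction energy in electronic energy between the minima at the two ends of the path at ωB97M-V/def2-TZVP//B3LYP-D3(BJ)/def2-SVP in the gas phase. The blind forecast of -33.0 kcal/mol for the reaction energy in electronic energy between the minima at the two ends of the path at ωB97M-V/def2-TZVP//B3LYP-D3(BJ)/def2-SVP in the gas phase came out 8.3 kcal/mol too high.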